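`COC(=O)[CH:3]=[N+:7]=[N-:8].c1ccc([C:2]#[CH:1])nc1`

What sits on the reacting atoms? C3 carries a hydrogen and the ester group, and it is bonded to N7, which is bonded to N8. N7 is drawn with a positive charge and N8 with a negative one. In the other molecule, C1 is the alkyne end with its hydrogen, and C2 carries the pyridine ring. I write the step down: `COC(=O)[CH:3]=[N+:7]=[N-:8].c1ccc([C:2]#[CH:1])nc1>>COC(=O)[C@H:3]1[N:7]=[N:8][CH:1]=[C:2]1c1ccccn1`. As drawn, from left to right, this step is a 1,3-dipolar cycloaddition of a diazo compound to an alkyne. Two bonds form: C3-C2 and N8-C1. C3-N7 drops to a single bond, and C1-C2 drops from a triple to a double bond. A ring of five atoms closes, and C3 keeps its hydrogen and its ester group.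

Now the forecast, before any number. The forecaster reasoned that the ester on C3 would lower the nucleophilicity of the dipole. It reasoned that the pyridine ring would make the alkyne a modestly electron-poor partner. It thought the match should therefore be weakly polarised. The barrier should then be ordinary for a diazo compound adding to an aryl alkyne. It expected the s-cis arrangement of the ester to cost a little energy. The forecaster judged the exchange of bonds to be strongly exothermic. It expected the lost conjugation of the ester and the new ring to moderate that somewhat.

I need a number now. What follows is electronic energy at ωB97M-V/def2-TZVP on geometries from B3LYP-D3(BJ)/def2-SVP in the gas phase, with each barrier counted from the separated molecules, wherever nothing else is named. I start from the bare saddle point, and the calculation gives a barrier that comes to 17.4 kcal/mol above the separated molecules, in electronic energy at ωB97M-V/def2-TZVP//B3LYP-D3(BJ)/def2-SVP in the gas phase. The blind forecast of 18.0 kcal/mol for the barrier in electronic energy above the separated molecules at ωB97M-V/def2-TZVP//B3LYP-D3(BJ)/def2-SVP in the gas phase was 0.6 kcal/mol too high, which counts as a hit.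

I go on to the other kinds of energy. Zero-point energy is the vibrational energy that a molecule keeps even in its lowest state. With that term I reach a barrier that comes to 18.1 kcal/mol above the separated molecules, in electronic energy with zero-point energy at ωB97M-V/def2-TZVP//B3LYP-D3(BJ)/def2-SVP in the gas phase. Enthalpy is my next stop, and I note a barrier that comes to 17.8 kcal/mol above the separated molecules, in enthalpy at ωB97M-V/def2-TZVP//B3LYP-D3(BJ)/def2-SVP in the gas phase. Then I take free energy and write a barrier that comes to 30.6 kcal/mol above the separated molecules, in free energy (harmonic, 1 atm) at ωB97M-V/def2-TZVP//B3LYP-D3(BJ)/def2-SVP in the gas phase. The low modes get their own treatment next, and that brings a barrier that comes to 31.9 kcal/mol above the separated molecules, in free energy (low modes after Grimme, 1 atm) at ωB97M-V/def2-TZVP//B3LYP-D3(BJ)/def2-SVP in the gas phase. A new standard state leaves a barrier that comes to 28.7 kcal/mol above the separated molecules, in free energy (harmonic, 1 M) at ωB97M-V/def2-TZVP//B3LYP-D3(BJ)/def2-SVP in the gas phase. The low-mode treatment at that state reaches a barrier that comes to 30.0 kcal/mol above the separated molecules, in free energy (low modes after Grimme, 1 M) at ωB97M-V/def2-TZVP//B3LYP-D3(BJ)/def2-SVP in the gas phase.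

Now I follow the step to its end. The path closes with a -45.1 kcal/mol reaction energy between the minima at the two ends of the path, in electronic energy at ωB97M-V/def2-TZVP//B3LYP-D3(BJ)/def2-SVP in the gas phase. The geometry method gives a -41.7 kcal/mol reaction energy between the minima at the two ends of the path, in electronic energy at B3LYP-D3(BJ)/def2-SVP in the gas phase. The relaxed molecules give a -51.2 kcal/mol reaction energy between the separate, relaxed molecules of the two sides, in electronic energy at ωB97M-V/def2-TZVP//B3LYP-D3(BJ)/def2-SVP in the gas phase. The blind forecast of -36.0 kcal/mol for the reaction energy in electronic energy between the separate, relaxed molecules of the two sides at ωB97M-V/def2-TZVP//B3LYP-D3(BJ)/def2-SVP in the gas phase was 15.2 kcal/mol too high.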